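The forecaster had the two drawn structures, the list of bonds that change, and the method to be used. It had no geometry of the saddle point and no energy. The reactant is `N[C:1](=O)[NH:7]/[C:2](O)=[CH:8]/O` and the product is `[H]/[N:7]=[C:2](/O)[CH:8](O)[C:1](N)=O`. Read side by side, they show a carbamoyl group changing its point of attachment. In the reactant C1 is bonded to N7, and N7 sits on C2, which is doubly bonded to C8. In the product N7-C1 is broken and C1-C8 is a new bond. N7-C2 rises to a double bond, and C2-C8 drops to a single bond. The four reacting atoms C1, N7, C2 and C8 form a ring of four atoms at the transition state.

The forecaster reasoned that a shift of this kind would have to squeeze into that small cyclic arrangement, with the enol and amide units twisted out of their usual shape. It thought that the carbonyl group on C1 would steady some charge at the migrating carbon and that the hydroxyl groups would help the alkene terminus attack. Against that, the forecaster argued that the orbitals would not line up well for such a shift and that the amide nitrogen would be a reluctant leaving group. The barrier was therefore expected to be high. For the geometry, the forecaster pictured the migrating carbon about evenly placed between its two partners, with both partial bonds expected to be long. The breaking bond to nitrogen was expected to be the slightly shorter of the two, since the forecaster judged it the stronger bond to begin with. The forecaster reasoned that bond making and bond breaking would balance in this ring, so that the transition state should be central.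

The RGD1 data set gives the saddle point and the energies: electronic energies at B3LYP-D3/TZVP in the gas phase, each side as the set optimised it. Ours, on the set's geometries, are the bond orders (Wiberg, IAO basis) and the IAO charges, at B3LYP-D3(BJ)/def2-SVP. The set assigned the saddle point to this reaction with a trained classifier, and it reports no path followed from it at a DFT level.

Geometry comes first for anyone who wants to picture the migrating carbon between its two partners. The optimised saddle point has C1-C8 measuring 2.22 Å at the transition state. On the new carbon-carbon contact, the forecast of 2.05 Å for C1-C8 came out 0.17 Å too short. The other partial bond appears as N7-C1 measuring 2.03 Å. The forecast of 1.95 Å for N7-C1 came out 0.08 Å too short, which counts as a hit.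

The bond orders tell how much bonding sits in these two distances: the calculation finds C1-C8 with a bond order of 0.24 and N7-C1 with a bond order of 0.33. The two bonds of the backbone show up as N7-C2 with a bond order of 1.21 and C2-C8 with a bond order of 1.30. Put as shares of each bond's change, C1-C8 stands at 26% of its change in bond order, and N7-C1 stands at 70% of its change in bond order. On average the two forming and breaking bonds stand at 48% of their change in bond order. As to where that places the saddle point between the two sides, the blind forecast that the transition state would be central holds: the transition state is central.

Now the energies. The product side comes with a reaction energy that comes to -13.0 kcal/mol. The way back has an 80.1 kcal/mol reverse barrier above the product. In the forward direction the shift faces a barrier above the reactant that comes to 67.1 kcal/mol. For this height, the blind forecast of 43.0 kcal/mol for the barrier came out 24.1 kcal/mol too low.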